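`[H]/N=C1\C[C:9](C)(N)[C:6]1(C)[OH:2]`

C9-H2 has to form, and O2-H2 and C9-C6 have to break, in the step `[H]/N=C1\C[C:9](C)(N)[C:6]1(C)[OH:2]>>[H]/N=C(\C[CH:9](C)N)[C:6](C)=[O:2]`. By its class are meant the steps of two public data sets, computed anew, that share its pattern of bonds formed, broken and changed in order between the same elements.

The reactant is a cyclobutane bearing an imine group on one ring carbon. Going round the ring, that imine carbon is bonded to a methylene carbon, the methylene carbon to C9, C9 to C6, and C6 back to the imine carbon. C9 bears a methyl group and an amino group. C6 bears a methyl group and a hydroxyl group, whose oxygen is O2 and whose hydrogen is H2. Neither C9 nor C6 carries a hydrogen in the reactant. O2 and C9 are both bonded to C6, so H2 has to travel between two atoms attached to the same carbon. O2-H2 breaks and C9-H2 forms in the same step in which C9-C6 breaks, and C6-O2 rises to a double bond. At the saddle point the reacting atoms C9, C6, O2 and H2 form a ring of four atoms. The imine nitrogen with its hydrogen and the amino nitrogen stand outside the bonds that change, and the methylene carbon keeps its two hydrogens as drawn. The product is an open chain with a new ketone group at C6, whose carbon keeps its methyl group and its bond to the imine carbon, and a new carbon-hydrogen bond at C9, which keeps its methyl and amino groups and its bond to the methylene carbon.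

Both barriers are electronic energies in the gas phase, counted from the minimum at the reactant end of the path, on geometries from B3LYP-D3(BJ)/def2-SVP. At B3LYP/def2-SVP this step's barrier is 73.5 kcal/mol, at B3LYP-D3(BJ)/def2-SVP 73.4 kcal/mol: a move by -0.1 kcal/mol. Over 194 steps of the class, computed alike, that change has a median of 0.0 kcal/mol; its middle eight tenths run from -0.4 kcal/mol to +0.4 kcal/mol: this step lies inside that span. The class's median move, 0.0 kcal/mol, is small: what counts on a next step of this class computed alike is the allowance: the barrier at B3LYP/def2-SVP with the median added came within 0.4 kcal/mol of the barrier at B3LYP-D3(BJ)/def2-SVP in eight of ten or more of these steps. For this step the sum is 73.5 kcal/mol and the barrier at B3LYP-D3(BJ)/def2-SVP 73.4 kcal/mol: 0.1 kcal/mol apart, within the allowance; with nothing added the two barriers lie 0.1 kcal/mol apart; this step is itself among the 194 steps counted.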